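`Br[C@@H:7]1[CH2:3][C:6](c2ccccc2)=[N:8]1>>Br/[CH:7]=[N:8]/[C:6](c1ccccc1)=[CH2:3]`

`FC(F)(F)O[C@H:7]1[CH2:3][C:6](c2ccccc2)=[N:8]1>>FC(F)(F)O/[CH:7]=[N:8]/[C:6](c1ccccc1)=[CH2:3]`

Read from left to right, both reactions drawn here are of one class: each is a four-electron ring opening of a 1-azetine.

The two structures differ at a single site, the group on C7: a bromine atom in the bromo member, and a trifluoromethoxy group, attached through its oxygen, in the trifluoromethoxy member. The rest of the two reactants is identical. Each is a four-membered ring of C3, C6, N8 and C7, in which C6 and N8 share the ring's double bond. C6 carries a phenyl ring, C3 is a methylene carbon, and C7, the ring's one stereocentre, carries a hydrogen and the varied group and is joined to both C3 and N8.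

In both members C3-C7 breaks, and this is the one bond drawn as breaking; no bond forms between atoms that were apart. In the same step C3-C6 rises to a double bond, N8-C7 rises to a double bond, and C6-N8 drops to a single bond. The varied group sits directly on a reacting atom: C7 is one end of the breaking bond and one end of the new double bond to N8.

Each product is an open chain running from C3 through C6 and N8 to C7, with a terminal methylene at C3, the phenyl ring still on C6, and the varied group and its hydrogen on C7 at the other end. The two double bonds of the chain are joined by the single bond C6-N8.

Every barrier below is an electronic energy in the gas phase; either member's barrier starts from the reactant at its lowest located minimum; the geometries come from B3LYP-D3(BJ)/def2-SVP for both levels; no lower barrier is named where the two lie within 1.0 kcal/mol.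

The barriers at B3LYP-D3(BJ)/def2-SVP are 31.0 kcal/mol for the bromo member and 27.1 kcal/mol for the trifluoromethoxy member; the trifluoromethoxy member's is the lower by 3.9 kcal/mol.

The bromo member comes to a barrier of 30.2 kcal/mol at B3LYP-D3(BJ)/def2-TZVP, the trifluoromethoxy member to one of 27.0 kcal/mol: the trifluoromethoxy member has the lower one, by 3.2 kcal/mol.

Set against B3LYP-D3(BJ)/def2-SVP, B3LYP-D3(BJ)/def2-TZVP moves the bromo member's barrier by -0.8 kcal/mol and the trifluoromethoxy member's by -0.1 kcal/mol; the gap, the trifluoromethoxy member's barrier less the bromo member's, goes from -3.9 kcal/mol to -3.2 kcal/mol: a move of 0.7 kcal/mol.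

With 399 pairs of 336 reactions of this class counted, a single barrier moves by a median of 1.3 kcal/mol, the gap of a pair by a median of 0.3 kcal/mol, signs left aside; eight of ten gaps keep within 1.0 kcal/mol; counted over the 266 pairs whose gap is called at B3LYP-D3(BJ)/def2-SVP: the same order at B3LYP-D3(BJ)/def2-TZVP in 243, the other order in none, too close to call in 23; the count holds this pair too.

Where a further pair of the class comes in, the gap at B3LYP-D3(BJ)/def2-TZVP is estimated as the gap at B3LYP-D3(BJ)/def2-SVP, plus or minus 1.0 kcal/mol in eight cases of ten; against a gap's 0.3 kcal/mol, a barrier's own median move is 1.3 kcal/mol: twice as much or more; how true either level is lies outside these numbers.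

This pair's own move of the gap, 0.7 kcal/mol, lies within the 1.0 kcal/mol of eight in ten; and the order stands: the lower barrier is the trifluoromethoxy member's at B3LYP-D3(BJ)/def2-SVP and at B3LYP-D3(BJ)/def2-TZVP.

How often such an estimate holds was counted on some computed cases of the class; for further cases it may hold less often.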